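`C=C[C:1]#[N+:9][O-:8].C/[CH:2]=[N:6]/c1ccc(Cl)cc1`

Exam question: what does a change of level do to the barrier of this one saddle point, and how high is that barrier at each level?

The ring in which the bonds change runs through C1, N9, O8, C2 and N6 of the reaction `C=C[C:1]#[N+:9][O-:8].C/[CH:2]=[N:6]/c1ccc(Cl)cc1>>C=C[C:1]1=[N:9][O:8][C@H:2](C)[N:6]1c1ccc(Cl)cc1`. As drawn, from left to right, this step is a 1,3-dipolar cycloaddition of a nitrile oxide to an imine. At the saddle point these five reacting atoms form a ring. The vinyl group stands on C1, the methyl group on C2 and the chlorophenyl group on N6. The two new bonds are C1-N6 and O8-C2. N6-C2 drops to a single bond, and C1-N9 is drawn triple on the left side and double on the right.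

The saddle point and the minima on both sides were optimised at B3LYP-D3(BJ)/def2-SVP, and every other level is a single point on those geometries. Two questions stay open. What does each change of level do to the barrier? What height results at each level? What follows is electronic energy at B3LYP-D3(BJ)/def2-SVP in the gas phase wherever nothing else is named, with each barrier counted from the separated molecules.

Take the shifts now, beginning with a change of basis set alone. In electronic energy in the gas phase, the change from B3LYP-D3(BJ)/def2-SVP to B3LYP-D3(BJ)/6-31G(d)//B3LYP-D3(BJ)/def2-SVP lowers the barrier, counted from the separated molecules, by 1.1 kcal/mol. The next level brings a second functional and returns to the original basis set. In electronic energy in the gas phase, the change from B3LYP-D3(BJ)/def2-SVP to ωB97X-D/def2-SVP//B3LYP-D3(BJ)/def2-SVP raises the barrier, counted from the separated molecules, by 3.3 kcal/mol. A further level keeps that second functional and takes another basis set. In electronic energy in the gas phase, the change from B3LYP-D3(BJ)/def2-SVP to ωB97X-D/6-311+G(d,p)//B3LYP-D3(BJ)/def2-SVP raises the barrier, counted from the separated molecules, by 4.7 kcal/mol. The remaining level brings a third functional with a basis set of its own. In electronic energy in the gas phase, the change from B3LYP-D3(BJ)/def2-SVP to M06-2X/def2-TZVP//B3LYP-D3(BJ)/def2-SVP raises the barrier, counted from the separated molecules, by 7.1 kcal/mol.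

Now the barriers themselves, in the same order, starting from the level of the geometry. The step has a barrier of 3.9 kcal/mol in electronic energy above the separated molecules at B3LYP-D3(BJ)/def2-SVP in the gas phase. The change of basis set leaves a barrier of 2.8 kcal/mol in electronic energy above the separated molecules at B3LYP-D3(BJ)/6-31G(d)//B3LYP-D3(BJ)/def2-SVP in the gas phase. The second functional comes next, with a barrier of 7.2 kcal/mol in electronic energy above the separated molecules at ωB97X-D/def2-SVP//B3LYP-D3(BJ)/def2-SVP in the gas phase. Its other basis set gives a barrier of 8.6 kcal/mol in electronic energy above the separated molecules at ωB97X-D/6-311+G(d,p)//B3LYP-D3(BJ)/def2-SVP in the gas phase. The third functional gives a barrier of 11.0 kcal/mol in electronic energy above the separated molecules at M06-2X/def2-TZVP//B3LYP-D3(BJ)/def2-SVP in the gas phase.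

What of the two ends of the step, where the new ring stands complete in the product? The same geometries carry a reaction energy of -38.8 kcal/mol in electronic energy between the separate, relaxed molecules of the two sides at B3LYP-D3(BJ)/def2-SVP in the gas phase. The change of basis set gives a reaction energy of -40.6 kcal/mol in electronic energy between the separate, relaxed molecules of the two sides at B3LYP-D3(BJ)/6-31G(d)//B3LYP-D3(BJ)/def2-SVP in the gas phase. The second functional comes with a reaction energy of -45.1 kcal/mol in electronic energy between the separate, relaxed molecules of the two sides at ωB97X-D/def2-SVP//B3LYP-D3(BJ)/def2-SVP in the gas phase. Its other basis set gives a reaction energy of -41.3 kcal/mol in electronic energy between the separate, relaxed molecules of the two sides at ωB97X-D/6-311+G(d,p)//B3LYP-D3(BJ)/def2-SVP in the gas phase. The third functional gives a reaction energy of -41.1 kcal/mol in electronic energy between the separate, relaxed molecules of the two sides at M06-2X/def2-TZVP//B3LYP-D3(BJ)/def2-SVP in the gas phase.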